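Which bonds have to be made and broken in `CCC[S:7][O:5][CH2:9][C:2]#[C:6]c1ccccc1>>CCC[S@:7](=[O:5])[C:6](c1ccccc1)=[C:2]=[CH2:9]`? C6-S7 forms and C9-O5 breaks.

As drawn, from left to right, this step is a [2,3]-sigmatropic rearrangement of a propargylic sulfenate to an allenyl sulfoxide.

What does the starting molecule hold at its reacting atoms? In the sulfenate `CCC[S:7][O:5][CH2:9][C:2]#[C:6]c1ccccc1`, S7 carries a propyl chain and a single bond to O5. O5 is joined to the methylene carbon C9, C9 to the alkyne carbon C2, and C2 by a triple bond to C6, which bears the phenyl ring.

Which atoms make up the ring at the saddle point? The reacting atoms S7, O5, C9, C2 and C6 form a ring of five atoms there.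

What is new in the product `[CH2:9]=[C:2]=[C:6](c1ccccc1)[S@@:7](=[O:5])CCC`? O5-S7 rises to a double bond, and S7 is now a sulfoxide sulfur bearing the propyl chain, O5 and C6. It is drawn with one configuration at S7. C2-C9 rises to a double bond and C6-C2 drops to a double bond. These give an allene with C2 at its centre, a methylene end at C9, and the phenyl ring and S7 on C6.

Geometries from B3LYP-D3(BJ)/def2-SVP; on them electronic energies in the gas phase, barriers from the reactant at its lowest located minimum. 22.2 kcal/mol at B3LYP-D3(BJ)/def2-SVP, 16.8 kcal/mol at B3LYP-D3(BJ)/def2-TZVP: this step's barrier moves by -5.4 kcal/mol between the two. For that change the class's median is -5.2 kcal/mol over 72 steps computed alike; eight of ten lie between -5.9 kcal/mol and -4.3 kcal/mol; this step lies inside that span. To estimate the barrier at B3LYP-D3(BJ)/def2-TZVP of a next step computed alike, take its barrier at B3LYP-D3(BJ)/def2-SVP, add the median of the class and keep 0.9 kcal/mol as allowance; eight of ten or more of the counted steps lay inside. With nothing added this step's barriers at B3LYP-D3(BJ)/def2-SVP and at B3LYP-D3(BJ)/def2-TZVP lie 5.4 kcal/mol apart; with the median added the sum reads 17.0 kcal/mol and misses by 0.2 kcal/mol: within the allowance. This step belongs to the 72 steps counted.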